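The step as drawn is `c1c(c(C(F)(F)F)cc(c1)C(=O)N(C[CH:5]=[CH2:4])c1ccc(c(NCc2c3c(ccc2)c(NC)ncn3)[c:9]1)C)N>>c1c(C(N2C[CH:5][CH2:4][c:9]3c2ccc(c3NCc2c3c(ccc2)c(ncn3)NC)C)=O)ccc(c1C(F)(F)F)N`. C9 is a ring carbon that carries no hydrogen and holds the unpaired electron. On one side of it stands the ring carbon bearing the amide nitrogen; on the other stands the ring carbon bearing the secondary amine, whose methylene links to the fused nitrogen-containing ring system. A methyl group sits on the next ring carbon beyond that amine. The amide nitrogen holds two further groups: a benzoyl group with an amino and a trifluoromethyl substituent, and the allyl group. In that allyl group a methylene joins the nitrogen to C5, which bears one hydrogen, and C4 is the terminal methylene of the double bond.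

This is a six-membered ring closure by an aryl radical onto an allyl group.

One bond forms, C4-C9. C4-C5 becomes single, and the product carries the unpaired electron on C5. How far apart are C4 and C9 at the saddle, and how long is C4-C5 there? How high is the barrier, and where does the step come out?

The optimised saddle point shows C4-C9 measuring 2.26 Å at the transition state and a C4-C5 distance of 1.35 Å at the transition state. The drawn double bond has a C4-C5 distance of 1.32 Å at the reactant end of the path, and the single bond has C4-C5 at 1.50 Å at the product end. The new ring bond comes to a C4-C9 distance of 1.51 Å at the product end of the path.

Now the energies: the measure is gas-phase free energy (low modes after Grimme, at 298 K and 1 atm), from the minimum on the reactant side. The neural network potential OrbMol v2 provided the structures and energies. The calculation finds a barrier that comes to 13.2 kcal/mol. For the step as a whole, the computed figure is a reaction energy that comes to -33.0 kcal/mol between the two end minima. The barrier is that of a single starting conformer. The potential was fitted to ωB97M-V/def2-TZVPD.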